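On seeing `CC[C:8](=[O:1])/[C:9](C1CC1)=[C:2](/C)[O:4][C:5](C)=O>>CC/[C:8]([O:1][C:5](C)=O)=[C:9](\C1CC1)[C:2](C)=[O:4]`, the forecaster thought that the two sides were isomers of one type, each an enol acetate of a diketone, differing only in which carbonyl carried the acetate.

The step drawn here, read from left to right, is a 1,5-shift of an acyl group between the two oxygens of an enol ester of a 1,3-dicarbonyl compound.

What has to change? On the left C5, the acetyl carbon, is bonded to O4, and on the right it is bonded to O1. So O1-C5 forms and O4-C5 breaks. Between the two oxygens, O1-C8 drops to a single bond and C9-C2 drops to a single bond, while C8-C9 rises to a double bond and C2-O4 rises to a double bond. C8 bears the ethyl group, C2 bears the methyl group and C9 bears the cyclopropyl group, on both sides of the arrow.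

Where on the path should the saddle point lie? The forecaster reasoned that the ethyl group on C8 and the methyl group on C2 were simple alkyl donors of nearly equal strength. It thought that the cyclopropyl group on C9 would stabilise the carbon framework equally in both directions. The forecaster concluded that the step should be close to thermoneutral, with a central transition state.

How long should the two partial bonds be? The forecaster pictured C5 bound to both oxygens at once, with each partial bond stretched beyond a normal single bond and short of dissociation. The forecaster reasoned that a step so close to thermoneutral should have two nearly equal lengths. It expected O1-C5 to be slightly the longer of the two, because the ketone oxygen should be a somewhat weaker nucleophile.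

How high should the climb be? The forecaster reasoned that such a shift would be feasible but would carry a cost without a catalyst. It argued that the carbonyl at C5 would have to lose part of its double-bond character, and that the enol oxygen would have to give up its conjugation.

The calculation takes up the lengths next. On the side of O4, the path opens with an O4-C5 distance of 1.38 Å at the reactant end of the path, and the transition state has an O4-C5 distance of 1.72 Å at the transition state. The forecast of 1.90 Å for O4-C5 came out 0.18 Å too long. On the side of O1, the path ends with an O1-C5 distance of 1.38 Å at the product end of the path, and the transition state has an O1-C5 distance of 1.69 Å at the transition state. The forecast of 1.95 Å for O1-C5 came out 0.26 Å too long. Side by side, O1-C5 at the transition state, 1.69 Å, and O4-C5, 1.72 Å, are about the same.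

How far has each bond come at that point? Bond orders are Wiberg bond orders in the IAO basis and charges are IAO charges, at B3LYP-D3(BJ)/def2-SVP. The transition state has a bond order of 0.51 for O1-C5 at the transition state and a bond order of 0.48 for O4-C5. Across the carbon chain the same structure shows a bond order of 1.33 for C8-C9 and a bond order of 1.33 for C9-C2. The two carbon-oxygen bonds of the chain stand at a bond order of 1.40 for C2-O4 and a bond order of 1.38 for O1-C8. O1-C5 has made 51% of its change in bond order, and O4-C5 has made 52% of its change in bond order. On average the two forming and breaking bonds stand at 51% of their change in bond order, with a synchronicity of 0.99 at the transition state. At the transition state, O4-C5 and O1-C5 are about equally far along. The blind forecast that the transition state would be central holds: the saddle point is central.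

What do the atoms of the shift carry? The reactant end has O1 with a charge of -0.43 e at the reactant end of the path, O4 with a charge of -0.34 e and C5 with a charge of 0.54 e. The transition state has O1 with a charge of -0.38 e at the transition state, O4 with a charge of -0.39 e and C5 with a charge of 0.55 e.

What remains is the energy. What follows is free energy (low modes after Grimme, 1 M) at ωB97M-V/def2-TZVP on geometries from B3LYP-D3(BJ)/def2-SVP in the gas phase wherever nothing else is named, with each barrier counted from the minimum at the reactant end of the path. The step comes with a 0.8 kcal/mol reaction energy in free energy (low modes after Grimme, 1 M) between the minima at the two ends of the path at ωB97M-V/def2-TZVP//B3LYP-D3(BJ)/def2-SVP in the gas phase.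

Does a surrounding medium move the barrier? Going from the gas phase to the SMD (solvation model based on density) continuum model of acetonitrile at B3LYP-D3(BJ)/def2-SVP, in electronic energy, moves the barrier, counted from the reactant at its lowest located minimum, by 0.4 kcal/mol, which counts as about the same. Going from the gas phase to the SMD (solvation model based on density) continuum model of toluene at B3LYP-D3(BJ)/def2-SVP, in electronic energy, moves the barrier, counted from the reactant at its lowest located minimum, by 0.3 kcal/mol, which counts as about the same.

And the barrier itself, from one method to the next? With the saddle point and the minima on both sides kept as optimised at B3LYP-D3(BJ)/def2-SVP, the barrier in free energy (low modes after Grimme, 1 M) above the minimum at the reactant end of the path in the gas phase comes to 12.6 kcal/mol at B3LYP-D3(BJ)/def2-SVP, 12.2 kcal/mol at B3LYP/6-31G(d), 12.8 kcal/mol at B3LYP-D3(BJ)/def2-TZVP, 16.2 kcal/mol at M06-2X/6-31G(d) and 14.4 kcal/mol at ωB97M-V/def2-TZVP. The blind forecast of 28.0 kcal/mol for the barrier in free energy (low modes after Grimme, 1 M) above the minimum at the reactant end of the path at ωB97M-V/def2-TZVP//B3LYP-D3(BJ)/def2-SVP in the gas phase came out 13.6 kcal/mol too high.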